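`Fc1ccccc1[C:6]1=[CH:1][CH2:8][C:4](=[O:5])[CH2:3]1>>[O+:5]#[C-:4].Fc1ccccc1[C:6]([CH:1]=[CH2:8])=[CH2:3]`

`Cl[C:6]1=[CH:1][CH2:8][C:4](=[O:5])[CH2:3]1>>[O+:5]#[C-:4].Cl[C:6]([CH:1]=[CH2:8])=[CH2:3]`

As drawn, from left to right, either reaction is a cheletropic loss of carbon monoxide from a cyclic ketone to a diene.

The single change between the two structures is the group on C6: a 2-fluorophenyl ring in the 2-fluorophenyl member, a chlorine atom in the chloro member. Each reactant is a five-membered cyclic ketone with one carbon-carbon double bond in the ring. The carbonyl carbon C4 bears O5 and has the methylene carbons C3 and C8 as its ring neighbours. The ring double bond joins C1 and C6, with C1 attached to C8 and C6 attached to C3. The same bonds change in both members. C8-C4 breaks and C3-C4 breaks, so C4 and O5 leave the ring, and no new pair of atoms is joined. As drawn, C8-C1 rises to a double bond, C6-C3 rises to a double bond, C1-C6 drops to a single bond, and C4-O5 rises to a triple bond. The varied group stands on C6, an atom that keeps all three of its neighbours. C6 is next to C3, an atom that loses a bond, and C3 lies between C6 and C4. The products are carbon monoxide and an open-chain diene with methylene ends C3 and C8, which carries the varied group on its inner carbon C6.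

The barriers are told at B3LYP-D3(BJ)/def2-SVP, in the gas phase, all of them; for either member a barrier is the height above the reactant at its lowest located minimum; no structure is optimised anew for the other kind of energy: geometries and harmonic frequencies are those of B3LYP-D3(BJ)/def2-SVP; at 1.0 kcal/mol or less a gap counts as too close to call; a zero-point-corrected energy holds the electronic energy and the zero-point energy of the harmonic vibrations.

In electronic energy the barrier is 55.6 kcal/mol for the 2-fluorophenyl member and 53.4 kcal/mol for the chloro member; the chloro member's is the lower by 2.2 kcal/mol.

In the zero-point-corrected energy one finds a barrier of 53.1 kcal/mol for the 2-fluorophenyl member and of 50.9 kcal/mol for the chloro member; the gap is 2.2 kcal/mol, and the lower barrier is the chloro member's.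

Going from electronic energy to the zero-point-corrected energy, the barrier of the 2-fluorophenyl member moves by -2.5 kcal/mol, that of the chloro member by -2.5 kcal/mol: taken as the chloro member's barrier less the 2-fluorophenyl member's, the gap is -2.2 kcal/mol before the change and after, no move to the tenth.

With 320 pairs of 264 reactions of this class counted, a single barrier moves by a median of 2.6 kcal/mol, the gap of a pair by a median of 0.1 kcal/mol, signs left aside; eight of ten gaps keep within 0.2 kcal/mol; counted over the 131 pairs whose gap is called in electronic energy: the same order in the zero-point-corrected energy in 125, the other order in none, too close to call in 6; this pair is among those counted.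

When a further pair of the class is taken up, carry the gap over from electronic energy to the zero-point-corrected energy unchanged and allow 0.2 kcal/mol, which covers eight cases of ten; the barriers themselves move at least twice as far: 2.6 kcal/mol in the median against 0.1 kcal/mol; how true the harmonic treatment is lies outside these numbers.

For this pair the gap's move is 0.0 kcal/mol: within the 0.2 kcal/mol of eight in ten; the order of the two holds, with the chloro member the lower in electronic energy as in the zero-point-corrected energy.

How often such an estimate holds was counted on some computed cases of the class; for further cases it may hold less often.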